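`C[C-:8]=[N+:5]=[C:1](C)C.C[CH3:9]`

Before any number is trusted, what has to happen to the atoms? C8-H9 forms, C1-C9 forms, and C9-H9 breaks. The whole step reads `C[C-:8]=[N+:5]=[C:1](C)C.C[CH3:9]>>C/[CH:8]=[N:5]/[C:1](C)(C)[CH2:9]C`. In `C[C-:8]=[N+:5]=[C:1](C)C` the nitrogen N5 stands between C8, which is drawn with the negative charge, and C1, which bears two methyl groups. The other molecule is ethane, `C[CH3:9]`, and it gives up H9 from C9. In the product `C/[CH:8]=[N:5]/[C:1](C)(C)[CH2:9]C` the former H9 sits on C8, the ethyl group is attached through C9 to C1, and the drawn double bond C1-N5 drops to a single bond.

What has to be known next is where the structures come from. The saddle point and the minima on both sides of it were optimised at B3LYP-D3(BJ)/def2-SVP in the gas phase; every other level named below is a single point on those structures.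

Two questions are open. How high is the barrier at each of the levels? And which way, and by how much, does each of them differ from the level of the geometries?

An energy means nothing until its convention is fixed. Here barriers are counted from the separated molecules; unless something else is named they are given in electronic energy, in the gas phase, at B3LYP-D3(BJ)/def2-SVP.

Now the first question, one level after another. At the geometries' own level the step has a barrier of 33.3 kcal/mol in electronic energy above the separated molecules at B3LYP-D3(BJ)/def2-SVP in the gas phase. With the same basis set, the next level yields a barrier of 39.8 kcal/mol in electronic energy above the separated molecules at B3LYP/def2-SVP//B3LYP-D3(BJ)/def2-SVP in the gas phase. The third level in the row has a barrier of 37.7 kcal/mol in electronic energy above the separated molecules at M06-2X/def2-TZVP//B3LYP-D3(BJ)/def2-SVP in the gas phase. For the fourth, the calculation finds a barrier of 36.1 kcal/mol in electronic energy above the separated molecules at ωB97M-V/def2-TZVP//B3LYP-D3(BJ)/def2-SVP in the gas phase.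

The second question is taken in the same order of levels. In electronic energy in the gas phase, the change from B3LYP-D3(BJ)/def2-SVP to B3LYP/def2-SVP//B3LYP-D3(BJ)/def2-SVP raises the barrier, counted from the separated molecules, by 6.5 kcal/mol. In electronic energy in the gas phase, the change from B3LYP-D3(BJ)/def2-SVP to M06-2X/def2-TZVP//B3LYP-D3(BJ)/def2-SVP raises the barrier, counted from the separated molecules, by 4.3 kcal/mol. In electronic energy in the gas phase, the change from B3LYP-D3(BJ)/def2-SVP to ωB97M-V/def2-TZVP//B3LYP-D3(BJ)/def2-SVP raises the barrier, counted from the separated molecules, by 2.8 kcal/mol.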